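`CCC[C:5](=[O:1])[C:2]1=[C:7]([CH3:8])CCC1`

What do the structures show before any energy enters? The reactant is built on a five-membered carbon ring that holds one double bond. At one end of that double bond, C2 carries a carbonyl group, with C5 as its carbon and O1 as its oxygen, and C5 also bears a propyl chain. At the other end, C7 carries a methyl group, C8, and H8 is one of that group's hydrogens.

The step as drawn is `CCC[C:5](=[O:1])[C:2]1=[C:7]([CH3:8])CCC1>>CCC/[C:5]([OH:1])=[C:2]1\CCC[C:7]1=[CH2:8]`.

As drawn, from left to right, this step is a [1,5] sigmatropic shift of hydrogen from a methyl group, cis to the carbonyl group, to the oxygen of an enone or enal, giving a dienol.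

The drawing says what has to happen. The H8-C8 bond breaks and the H8-O1 bond forms. C8-C7 rises to a double bond and C7-C2 drops to a single bond. C2-C5 rises to a double bond and C5-O1 drops to a single bond.

Two questions remain open. How high is the saddle point on the way from C8 to O1? And does that height stay one number when the kind of energy changes?

Every height needs a named zero and a named kind of energy. Unless something else is named, an energy here is an electronic energy at ωB97M-V/def2-TZVP on geometries from B3LYP-D3(BJ)/def2-SVP in the gas phase and a barrier is counted from the reactant at its lowest located minimum. The transfer of H8 then has a barrier of 32.8 kcal/mol in electronic energy above the reactant at its lowest located minimum at ωB97M-V/def2-TZVP//B3LYP-D3(BJ)/def2-SVP in the gas phase.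

That number still leaves out the vibrations, so they come next. With zero-point energy included, the step has a barrier of 30.2 kcal/mol in electronic energy with zero-point energy above the reactant at its lowest located minimum at ωB97M-V/def2-TZVP//B3LYP-D3(BJ)/def2-SVP in the gas phase. In which direction does this correction go? The barrier, counted from the reactant at its lowest located minimum, falls by 2.6 kcal/mol when electronic energy with zero-point energy takes the place of electronic energy at B3LYP-D3(BJ)/def2-SVP in the gas phase.

What does enthalpy say? The step has a barrier of 29.5 kcal/mol in enthalpy above the reactant at its lowest located minimum at ωB97M-V/def2-TZVP//B3LYP-D3(BJ)/def2-SVP in the gas phase. The same question of direction arises here. The barrier, counted from the reactant at its lowest located minimum, falls by 3.3 kcal/mol when enthalpy takes the place of electronic energy at B3LYP-D3(BJ)/def2-SVP in the gas phase.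

Free energy is the next kind to ask for, with every vibration taken as harmonic. The step then has a barrier of 31.0 kcal/mol in free energy (harmonic, 1 atm) above the reactant at its lowest located minimum at ωB97M-V/def2-TZVP//B3LYP-D3(BJ)/def2-SVP in the gas phase.

Soft vibrations call for a closer look. The treatment of low modes after Grimme gives each vibration an entropy between that of a harmonic oscillator and that of a free rotor, closer to the rotor the softer the vibration, while zero-point energy and enthalpy stay harmonic. With this treatment the step has a barrier of 30.9 kcal/mol in free energy (low modes after Grimme, 1 atm) above the reactant at its lowest located minimum at ωB97M-V/def2-TZVP//B3LYP-D3(BJ)/def2-SVP in the gas phase.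

What of the standard state? The harmonic treatment, taken to the other standard state, gives a barrier of 31.0 kcal/mol in free energy (harmonic, 1 M) above the reactant at its lowest located minimum at ωB97M-V/def2-TZVP//B3LYP-D3(BJ)/def2-SVP in the gas phase. The treatment after Grimme, taken to that same state, gives a barrier of 30.9 kcal/mol in free energy (low modes after Grimme, 1 M) above the reactant at its lowest located minimum at ωB97M-V/def2-TZVP//B3LYP-D3(BJ)/def2-SVP in the gas phase.

Where does the step lead?

The path has a 13.0 kcal/mol reaction energy in electronic energy between the minima at the two ends of the path at B3LYP-D3(BJ)/def2-SVP in the gas phase.

The path has a 13.0 kcal/mol reaction energy in electronic energy between the minima at the two ends of the path at ωB97M-V/def2-TZVP//B3LYP-D3(BJ)/def2-SVP in the gas phase.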